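Notes for later, reading the drawing before any numbers. The ring in `C[c:1]1nc[cH:8][n:4][n:2]1` has six atoms, three of them nitrogen. C1 carries a methyl group and has N2 and an unlabelled ring nitrogen as neighbours. C8 carries a hydrogen and has N4 and an unlabelled ring carbon as neighbours. N2 and N4 are bonded to each other, and C1 and C8 stand opposite each other. In `[CH:5]#[C:9]C(C)(C)C=O` the triple bond joins C9 and C5. C5 is the terminal carbon and carries a hydrogen. C9 carries a quaternary carbon, which holds two methyl groups and a formyl group.

The reaction as drawn: `C[c:1]1nc[cH:8][n:4][n:2]1.CC(C)(C=O)[C:9]#[CH:5]>>CC(C)(C=O)[c:9]1[c:1](C)nc[cH:8][cH:5]1.[N:4]#[N:2]`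

The labels pair C1 with C9 and C8 with C5. Two bonds form, C1-C9 and C8-C5, and two bonds break, C1-N2 and N4-C8. N2 and N4 leave as `N#N`. The rest is `C[c:1]1nc[cH:8][cH:5][c:9]1C(C)(C)C=O`, whose ring has six atoms, one of them nitrogen. In it the methyl group and the quaternary carbon stand on neighbouring ring atoms, C1 and C9.

As drawn, from left to right, this step is a Diels-Alder reaction of a triazine or pyridazine with an alkyne in which dinitrogen leaves in the same kinetic step. From the saddle point the path followed at this level leads down to the aromatic ring and dinitrogen and passes the bicyclic adduct's geometry without stopping at a minimum.

Two conventions before any number. Here the level is B3LYP-D3(BJ)/def2-SVP in the gas phase, energies are told in electronic energy and a barrier is measured from the complex of the two partners, save where something else is named. By bond order is meant the Wiberg bond order in the IAO basis, by charge the IAO charge.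

Take C1 and C9, C8 and C5, and keep an eye on the ring bonds C1-N2 and N4-C8: at 1% of the stretch of the path in which the bonds change, the electronic energy at B3LYP-D3(BJ)/def2-SVP in the gas phase is 21.9 kcal/mol above the complex of the two partners, with C1-C9 at 2.66 Å (bond order 0.07), C8-C5 at 2.39 Å (0.10), C1-N2 at 1.35 Å (1.37), N4-C8 at 1.34 Å (1.42).

Where does the transition state lie? The transition state comes at 17% of the stretch of the path in which the bonds change. The climb to it comes out as a 30.5 kcal/mol barrier at B3LYP-D3(BJ)/def2-SVP in the gas phase, in electronic energy, above the complex of the two partners. Beside that stands a 32.6 kcal/mol barrier at ωB97M-V/def2-TZVP//B3LYP-D3(BJ)/def2-SVP in the gas phase, in electronic energy, above the complex of the two partners.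

How far have C1-C9, C8-C5, C1-N2 and N4-C8 moved at that saddle point, taken as a group? At the transition state the four forming and breaking bonds stand, on average, at 20% of their change in bond order; under 40% counts as early and over 60% as late, so it is early; the per cent of the stretch measures something else, the place on the way. The path runs in two stages through a single transition state, with no minimum between them.

Do the four bonds change together or one after the other? Along the path C1-C9 changes before C1-N2, and along the path N4-C8 lags behind C8-C5. And the two breaking bonds, C1-N2 and N4-C8, how do they go relative to each other? Along the path N4-C8 and C1-N2 change together. By which part of the stretch have C1-C9 and C8-C5 made their change? C1-C9 has made half of its change by 35% of the stretch of the path in which the bonds change, and C8-C5 has made half of its change by 27% of that stretch.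

Back to C1-C9, C8-C5, C1-N2 and N4-C8 on the descent from the saddle point: at 76% of the stretch of the path in which the bonds change, the electronic energy at B3LYP-D3(BJ)/def2-SVP in the gas phase is 24.4 kcal/mol below the complex of the two partners, with C1-C9 at 1.48 Å (bond order 1.10), C8-C5 at 1.46 Å (1.16), C1-N2 at 1.81 Å (0.52), N4-C8 at 1.82 Å (0.53). The path goes on beyond the point at 76% of that stretch: the energy there is still 65.6 kcal/mol above the minimum at the product end of the path. The calculation gives a reaction energy of -90.0 kcal/mol at B3LYP-D3(BJ)/def2-SVP in the gas phase, in electronic energy, between the minima at the two ends of the path.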